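Both paths start from the same two molecules, the ketene `C[CH:4]=[C:1]=O` and the aldehyde `COC(=O)OC[CH:5]=[O:9]`, and both make the same bonds. C4, the ketene carbon that bears the methyl group, meets C5, the carbonyl carbon of the aldehyde. C1, the ketene carbon that carries the oxygen, meets the aldehyde oxygen O9. C4-C5 forms and C1-O9 forms in the same step. C4-C1 drops to a single bond, and C5-O9 drops to a single bond. The oxygen on C1 ends as the carbonyl oxygen of the lactone. The carbonate chain on C5 stands outside the changing bonds.

What comes out is a lactone with a ring of four atoms. Where, then, is the fork? The list of bonds does not name it. The paths part at the relative configuration of the neighbouring ring carbons C4 and C5. One path runs `C[CH:4]=[C:1]=O.COC(=O)OC[CH:5]=[O:9]>>COC(=O)OC[C@@H:5]1[C@@H:4](C)[C:1](=O)[O:9]1` and gives the trans lactone `COC(=O)OC[C@H]1OC(=O)[C@@H]1C`. The other runs `C[CH:4]=[C:1]=O.COC(=O)OC[CH:5]=[O:9]>>COC(=O)OC[C@@H:5]1[C@H:4](C)[C:1](=O)[O:9]1` and gives the cis lactone `COC(=O)OC[C@H]1OC(=O)[C@H]1C`.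

Three questions are open. How far have the new bonds come at each transition state? How high is each barrier? And what sets the two transition states apart?

Progress along a path is read here from computed bond orders, and the bond orders are of Wiberg's kind, in the IAO basis and the charges are IAO charges, at B3LYP-D3(BJ)/def2-SVP. Start with the trans lactone path: which of the two new bonds has come further? In the computed saddle point, at the transition state of the trans lactone path, C1-O9 and C4-C5 are about equally far along.

The cis lactone path meets the same question. Here the calculation finds that C4-C5 and C1-O9 are about equally far along at the transition state of the cis lactone path. And where do the two saddle points lie between the starting molecules and the lactones? In the optimised structures, the transition state is early in both paths.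

How high are the two barriers, counted from one common zero? The convention comes in at this point: barriers are counted from the separated molecules; unless something else is named they are given in electronic energy, in the gas phase, at ωB97M-V/def2-TZVP//B3LYP-D3(BJ)/def2-SVP. For the two saddle points, the barrier in electronic energy above the separated molecules at ωB97M-V/def2-TZVP//B3LYP-D3(BJ)/def2-SVP in the gas phase on the cis lactone path, 21.9 kcal/mol, and that on the trans lactone path, 21.5 kcal/mol, are about the same.

Does either path stand apart on these barriers? Set against each other, the barrier in electronic energy above the separated molecules at ωB97M-V/def2-TZVP//B3LYP-D3(BJ)/def2-SVP in the gas phase of the trans lactone path and that of the cis lactone path lie 0.4 kcal/mol apart, which counts as about the same. As a verdict, the trans lactone path and the cis lactone path lie too close to name a winner.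

What, then, separates the two transition states? Side by side, the two paths are about the same in the share of its change in bond order that C4-C5 has made, the share of its change in bond order that C1-O9 has made, the charge on C4, the charge on C1 and the charge on C5, all at the transition state.

One atom of the forming ring remains to be asked about, the aldehyde oxygen O9. The computed structures show O9 with a charge of -0.46 e at the transition state of the cis lactone path beside O9 with a charge of -0.44 e at the transition state of the trans lactone path.

The two lactones are stereoisomers of each other. How do the two paths end? For the whole step, the reaction energy in electronic energy between the separate, relaxed molecules of the two sides at ωB97M-V/def2-TZVP//B3LYP-D3(BJ)/def2-SVP in the gas phase on the trans lactone path, -36.1 kcal/mol, is lower than that on the cis lactone path, -34.8 kcal/mol.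

One more comparison remains, with the method that built the geometries. There, the barrier in electronic energy above the separated molecules at B3LYP-D3(BJ)/def2-SVP in the gas phase on the cis lactone path, 18.1 kcal/mol, and that on the trans lactone path, 17.8 kcal/mol, are about the same.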